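Student: Which number is the barrier of this step, when one saddle point seems to carry several?

Tutor: Begin with the drawing, `C[C:4](=[CH2:1])[C:2](F)=[CH2:5].c1cncc(C[CH:7]=[O:6])c1>>C[C:4]1=[C:2](F)[CH2:5][O:6][C@H:7](Cc2cccnc2)[CH2:1]1`. The first molecule holds a chain of four carbons, C1, C4, C2 and C5. C4 carries a methyl group, C2 carries a fluorine, and C1 and C5 are plain methylene ends. In the second molecule C7 is an aldehyde carbon doubly bonded to O6, and next to C7 sits a methylene group that leads to a pyridine ring. The step drawn here, read from left to right, is a hetero-Diels-Alder reaction of a diene with a heterodienophile. Read across the arrow: C1-C7 forms and C5-O6 forms, two new bonds. C4-C2 rises to a double bond, while C1-C4, C2-C5 and C7-O6 each drop to a single bond. At the transition state the reacting atoms form a ring of six atoms, and the shape is endo.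

Your question has three parts. How high does the saddle point stand, and above what? How far apart do the possible starting points lie? What happens to the number when the structures stay fixed and the level changes?

For any number we need a convention: here the level is ωB97M-V/def2-TZVP//B3LYP-D3(BJ)/def2-SVP in the gas phase, energies are told in electronic energy and a barrier is measured from the separated molecules, save where something else is named. In the calculation, the saddle point has a barrier that comes to 26.7 kcal/mol above the separated molecules, in electronic energy at ωB97M-V/def2-TZVP//B3LYP-D3(BJ)/def2-SVP in the gas phase. The two partners also form a complex, the minimum at the reactant end of the path, and that minimum is a second place to start. Counted from there, the same saddle point carries a barrier that comes to 28.7 kcal/mol above the complex of the two partners, in electronic energy at ωB97M-V/def2-TZVP//B3LYP-D3(BJ)/def2-SVP in the gas phase.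

How far apart do the two zeros lie at the level of the geometries? Counted from the complex of the two partners the barrier in electronic energy at B3LYP-D3(BJ)/def2-SVP in the gas phase is 3.7 kcal/mol higher than counted from the separated molecules. One caution: in a basis of this size each partner borrows the other's basis functions once the two are close, which lowers the complex and the transition state by a few kcal/mol against the separated molecules (basis-set superposition).

Now keep the separated molecules as the zero, keep every geometry, and change one thing alone, the level. With the saddle point and the minima on both sides kept as optimised at B3LYP-D3(BJ)/def2-SVP, the barrier in electronic energy above the separated molecules in the gas phase comes to 20.3 kcal/mol at B3LYP-D3(BJ)/def2-SVP, 19.7 kcal/mol at B3LYP-D3(BJ)/6-31G(d), 24.7 kcal/mol at B3LYP-D3(BJ)/def2-TZVP and 26.7 kcal/mol at ωB97M-V/def2-TZVP.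

What does each shift come to against the level of the geometries? With B3LYP-D3(BJ)/def2-SVP as the reference, B3LYP-D3(BJ)/6-31G(d)//B3LYP-D3(BJ)/def2-SVP moves the barrier, counted from the separated molecules, by no more than 0.6 kcal/mol, in electronic energy in the gas phase: the two values count as about the same. Then comes the second comparison: with B3LYP-D3(BJ)/def2-SVP as the reference, B3LYP-D3(BJ)/def2-TZVP//B3LYP-D3(BJ)/def2-SVP gives a barrier, counted from the separated molecules, that is 4.4 kcal/mol higher, in electronic energy in the gas phase.

Where does the step lead? It ends in the ring of `CC1=C(F)CO[C@H](Cc2cccnc2)C1`. The step has a reaction energy that comes to -23.5 kcal/mol between the minima at the two ends of the path, in electronic energy at ωB97M-V/def2-TZVP//B3LYP-D3(BJ)/def2-SVP in the gas phase. The same path shows a reaction energy that comes to -22.7 kcal/mol between the minima at the two ends of the path, in electronic energy at B3LYP-D3(BJ)/def2-SVP in the gas phase.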